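Student: How high is the barrier when `C[CH:4](N)[OH:2]` hands two hydrogen atoms to `[NH:6]=[O:8]`, and what does the transition state look like?

Tutor: Let me take you through it the way somebody did who had only the drawn structures to go on. The forecaster pictured a double hydrogen transfer in one event, with the reacting atoms closed into a ring. You can check the ring yourself from the drawing. Going round, it holds C4, H4, O8, N6, H2 and O2, which makes six atoms. To keep the names straight, partner A is `C[CH:4](N)[OH:2]`, which bears O2, H4, C4 and H2, and partner B is `[NH:6]=[O:8]`, which bears N6 and O8. Four bonds to hydrogen are at stake. C4-H4 breaks and O2-H2 breaks on one molecule. O8-H4 forms and N6-H2 forms on the other. What is left behind is `CC(N)=O`, and the hydrogen atoms end up in `NO`.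

Now to the reasoning about the energy. The forecaster reasoned that the amino group on C4 would feed electron density toward the new carbonyl group and steady the positive character building up at C4 as H4 leaves. It thought that the methyl group would help a little in the same direction. The forecaster judged the nitrogen-oxygen double bond of the other molecule to be weak and polar, so that this molecule would take up hydrogen eagerly. From both effects it expected a moderate barrier, counted from the complex of the two molecules.

Next came the position of the saddle point. The forecaster argued that the step should release a good deal of energy, and it concluded that the transition state would therefore be early.

Then the lengths. The forecaster thought that the carbon-bound H4 would have further to travel than the hydroxyl hydrogen H2. It inferred that the new bond from H4 to O8 should be more formed at the saddle point than the new bond from H2 to N6. Both new bonds were expected to be stretched against ordinary bonds, with the one to O8 expected to be the shorter of the two.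

So much for the expectation; now the calculation. Start with the geometry, which comes before any energy. As to the course of the reaction, the path has a single stage. At the saddle point the calculation finds lengths of 1.38 Å for N6-H2 and 1.31 Å for O8-H4 and 1.11 Å for O2-H2 and 1.28 Å for C4-H4 at the transition state. For a sense of where the new bonds are heading, the calculation gives an N6-H2 distance of 1.03 Å at the product end of the path and an O8-H4 distance of 0.99 Å.

Lengths tell only part of it, and bond orders say how far each bond has changed. A word on definitions: the bond orders are of Wiberg's kind, in the IAO basis and the charges are IAO charges, at B3LYP-D3(BJ)/def2-SVP. For the two new bonds, the bond order of N6-H2 at the transition state, 0.35, and that of O8-H4, 0.38, are about the same. For the two old ones, the bond order of O2-H2 at the transition state, 0.54, and that of C4-H4, 0.51, are about the same. Over all four, on average the four forming and breaking bonds stand at 42% of their change in bond order at the transition state. Electrons move between the molecules as well: partner A has given up 0.29 e of charge at the transition state.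

Now your question about the height can be taken up. The convention comes beforehand: the level is ωB97M-V/def2-TZVP//B3LYP-D3(BJ)/def2-SVP in the gas phase and the energies are given in electronic energy, unless something else is named; a barrier is counted from the complex of the two partners. For the climb the calculation gives a barrier of 31.0 kcal/mol in electronic energy above the complex of the two partners at ωB97M-V/def2-TZVP//B3LYP-D3(BJ)/def2-SVP in the gas phase. The choice of functional matters for this number: the same saddle point gives a barrier in electronic energy above the complex of the two partners in the gas phase of 19.1 kcal/mol at B3LYP-D3(BJ)/def2-SVP, 30.2 kcal/mol at M06-2X/def2-TZVP and 31.0 kcal/mol at ωB97M-V/def2-TZVP. For the whole step the calculation gives a reaction energy of -47.1 kcal/mol in electronic energy between the minima at the two ends of the path at ωB97M-V/def2-TZVP//B3LYP-D3(BJ)/def2-SVP in the gas phase.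

That leaves the comparison, item by item. On the height of the climb, the blind forecast of 23.0 kcal/mol for the barrier in electronic energy above the complex of the two partners at ωB97M-V/def2-TZVP//B3LYP-D3(BJ)/def2-SVP in the gas phase came out 8.0 kcal/mol too low. On where the saddle point lies along the path, the blind forecast that the transition state would be early does not hold: the transition state is central. On the new bond to nitrogen, the blind forecast of 1.40 Å for N6-H2 at the transition state came out 0.02 Å too long, which counts as a hit. On the new bond to oxygen, the forecast of 1.30 Å for O8-H4 came out 0.01 Å too short, which counts as a hit.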